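`CC(C)/[CH:8]=[S+:7]/[O-:5].Fc1ccccc1[CH:1]=[CH2:2]`

Let us look at the board. C8 carries an isopropyl group and one hydrogen, and it is double-bonded to S7, which bears the formal plus charge and holds O5 with the formal minus charge. In the other molecule, C1 carries a benzene ring with a fluorine ortho to the point of attachment, and C2 is a bare methylene end.

Written out in full, the step is `CC(C)/[CH:8]=[S+:7]/[O-:5].Fc1ccccc1[CH:1]=[CH2:2]>>CC(C)[C@@H:8]1[S:7][O:5][C@H:1](c2ccccc2F)[CH2:2]1`.

As drawn, from left to right, this step is a 1,3-dipolar cycloaddition of a sulfine (a thiocarbonyl oxide) to an alkene.

C8-C2 forms and O5-C1 forms, C8-S7 drops to a single bond, and C2-C1 drops to a single bond. The product holds a ring of five atoms: C8, S7, O5, C1 and C2.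

What would someone make of this from the structures alone? The forecaster pictured a moderately reactive dipole meeting a styrene in an asynchronous step. It expected the isopropyl group on C8 to raise the barrier somewhat. For the energy of the whole step, the forecaster reasoned that two pi bonds would become two sigma bonds. The sulfur-oxygen single bond of the product should be weak, and the ring should cost some energy as well. The forecaster concluded that both should hold back the gain.

So how high is the climb? Energies are given in electronic energy at ωB97M-V/def2-TZVP//B3LYP-D3(BJ)/def2-SVP in the gas phase, unless something else is named, and a barrier is counted from the separated molecules. For this saddle point the calculation arrives at a 15.4 kcal/mol barrier in electronic energy above the separated molecules at ωB97M-V/def2-TZVP//B3LYP-D3(BJ)/def2-SVP in the gas phase. As for the height of the saddle point, the blind forecast of 17.0 kcal/mol for the barrier in electronic energy above the separated molecules at ωB97M-V/def2-TZVP//B3LYP-D3(BJ)/def2-SVP in the gas phase was 1.6 kcal/mol too high, which counts as a hit.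

Now we move the zero. The two partners can also rest in a complex, and from there we have a 20.0 kcal/mol barrier in electronic energy above the complex of the two partners at ωB97M-V/def2-TZVP//B3LYP-D3(BJ)/def2-SVP in the gas phase. Setting the two starting points side by side, counted from the complex of the two partners the barrier in electronic energy at B3LYP-D3(BJ)/def2-SVP in the gas phase is 8.0 kcal/mol higher than counted from the separated molecules. One caution: in a basis of this size each partner borrows the other's basis functions once the two are close, which lowers the complex and the transition state by a few kcal/mol against the separated molecules (basis-set superposition).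

We keep the geometries as they stand and change the method behind the energy. With the saddle point and the minima on both sides kept as optimised at B3LYP-D3(BJ)/def2-SVP, the barrier in electronic energy above the separated molecules in the gas phase comes to 3.8 kcal/mol at B3LYP-D3(BJ)/def2-SVP, 16.0 kcal/mol at B3LYP/6-31G(d), 11.8 kcal/mol at B3LYP-D3(BJ)/def2-TZVP, 3.7 kcal/mol at PBE0-D3(BJ)/def2-SVP and 15.4 kcal/mol at ωB97M-V/def2-TZVP. Each of these can be read as a shift from the level of the geometry. First, in electronic energy in the gas phase, the change from B3LYP-D3(BJ)/def2-SVP to B3LYP/6-31G(d)//B3LYP-D3(BJ)/def2-SVP raises the barrier, counted from the separated molecules, by 12.2 kcal/mol. Next, in electronic energy in the gas phase, the change from B3LYP-D3(BJ)/def2-SVP to B3LYP-D3(BJ)/def2-TZVP//B3LYP-D3(BJ)/def2-SVP raises the barrier, counted from the separated molecules, by 8.0 kcal/mol. Then, in electronic energy in the gas phase, the change from B3LYP-D3(BJ)/def2-SVP to PBE0-D3(BJ)/def2-SVP//B3LYP-D3(BJ)/def2-SVP moves the barrier, counted from the separated molecules, by 0.1 kcal/mol, which counts as about the same.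

Last we wrap the same structures in a continuum. For acetonitrile, going from the gas phase to a conductor-like polarizable continuum model of acetonitrile at B3LYP-D3(BJ)/def2-SVP, in electronic energy, moves the barrier, counted from the separated molecules, by 0.5 kcal/mol, which counts as about the same, and going from the gas phase to the SMD (solvation model based on density) continuum model of acetonitrile at B3LYP-D3(BJ)/def2-SVP, in electronic energy, moves the barrier, counted from the separated molecules, by 0.4 kcal/mol, which counts as about the same. For toluene, going from the gas phase to a conductor-like polarizable continuum model of toluene at B3LYP-D3(BJ)/def2-SVP, in electronic energy, moves the barrier, counted from the separated molecules, by 0.3 kcal/mol, which counts as about the same, while going from the gas phase to the SMD (solvation model based on density) continuum model of toluene at B3LYP-D3(BJ)/def2-SVP, in electronic energy, raises the barrier, counted from the separated molecules, by 1.1 kcal/mol.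

Where does the step lead? The path ends with a -32.0 kcal/mol reaction energy in electronic energy between the minima at the two ends of the path at ωB97M-V/def2-TZVP//B3LYP-D3(BJ)/def2-SVP in the gas phase. We also have a -36.4 kcal/mol reaction energy in electronic energy between the minima at the two ends of the path at B3LYP-D3(BJ)/def2-SVP in the gas phase. The calculation adds a -36.7 kcal/mol reaction energy in electronic energy between the separate, relaxed molecules of the two sides at ωB97M-V/def2-TZVP//B3LYP-D3(BJ)/def2-SVP in the gas phase. The blind forecast of -27.0 kcal/mol for the reaction energy in electronic energy between the separate, relaxed molecules of the two sides at ωB97M-V/def2-TZVP//B3LYP-D3(BJ)/def2-SVP in the gas phase was 9.7 kcal/mol too high.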